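In `COC(=O)[C:7]1=[C:10](C2CCC2)[O:4][C:2](=[O:8])[C:3]1=[O:9]` a methyl ester group sits on C7 and a cyclobutyl group on C10, and a double bond joins these two carbons. The products as drawn are `COC(=O)[C:7]([C:10](C1CCC1)=[O:4])=[C:3]=[O:9]` and `[C-:2]#[O+:8]`. As drawn, from left to right, this step is a loss of carbon monoxide from a furan-2,3-dione to an alpha-oxoketene.

The ring of the reactant has five atoms: C7, C10, O4, C2 and C3. O4 is the ring oxygen and links C10 to C2. C2 is a carbonyl carbon bearing O8, and C3, its neighbour in the ring, is a second carbonyl carbon bearing O9 and bonded to C7. None of C2, C3, C7 or C10 carries a hydrogen. Two bonds break, O4-C2 and C2-C3, and these are the two ring bonds that hold C2. C2 leaves with O8 as carbon monoxide, drawn with a triple bond, a negative charge on C2 and a positive charge on O8. The C2-O8 bond is double in the reactant and triple in this product. The ring opens to a chain in the other product. O4 ends up as a ketone oxygen on C10: O4-C10 rises to a double bond, and C7-C10 drops to a single bond. C3-C7 rises to a double bond. C3 ends with double bonds to C7 and to O9, which make up the ketene end of the chain.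

No structure was relaxed in a solvent model: each such model acts on the gas-phase geometries as they are; barriers are told in electronic energy, at B3LYP-D3(BJ)/def2-SVP; every barrier is taken from the reactant at its lowest located minimum. From the gas phase to a conductor-like polarizable continuum model of acetonitrile this step's barrier goes from 28.2 kcal/mol to 32.1 kcal/mol: a change of +3.9 kcal/mol. Among the steps counted for the class, 368 in all, a median shift of +3.1 kcal/mol is found, and a span of +1.8 kcal/mol to +3.7 kcal/mol for eight of ten; this step belongs to those counted and lies above that span. As for a further step of this class, add 3.1 kcal/mol to its barrier in the gas phase to estimate the one in the conductor-like model of acetonitrile, the margin being 1.3 kcal/mol, the span's greatest distance from the median; that margin is on the change of medium alone. Worked through for this step, 28.2 kcal/mol plus 3.1 kcal/mol equals 31.3 kcal/mol; the barrier computed in the conductor-like model of acetonitrile is 32.1 kcal/mol, and that leaves 0.8 kcal/mol, inside the margin; with nothing added the gap would be 3.9 kcal/mol; the margin goes by the span's longer side, so a step past the end that lies nearer the median may still be inside it.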